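A: Start with the bonds that form and break in this step. `[Au+:6]<-1(<-[P:1](c2ccccc2)(c2ccccc2)c2ccccc2)<-[C:2](#[C:7]1c1c([NH2:4])c(cc(Cl)c1)Sc1c2ccccc2[nH]c1C(=O)[NH2:5])C>>[Au:6]([C:7]1=[C:2](C)[NH2+:4]c2c(Sc3c(C([NH2:5])=O)[nH]c4c3cccc4)cc(cc21)Cl)<-[P:1](c1ccccc1)(c1ccccc1)c1ccccc1`

B: As drawn, C2-N4 forms, and Au6-C2 breaks.

A: The step is the attack of an ortho heteroatom on an aryl alkyne bound to gold.

B: What sits on the metal? In the starting complex Au6 bears triphenylphosphine. The metal also holds the alkyne through C7 and C2, with a methyl group on C2 and an aryl ring on C7.

A: OrbMol v2 (a neural network potential) supplied both geometries and energies.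

B: And how do I read the metal in the drawing? Arrows mark ligand atoms that lend electrons to the metal, and neighbouring carbons with arrows are held side-on as one unit.

A: The aryl ring carries chlorine, and on the ring carbon next to the alkyne stands the amine N4, with H4 and a second hydrogen. On the other side of that amine carbon, a sulfur links the ring to an indole, whose carboxamide holds N5. After the step, a new five-membered ring holds N4, C2, C7 and a pair of aryl carbons, with the metal on C7 and the methyl group on C2. The aryl ring and the indole stay joined through that sulfur, and the chlorine stays on its ring. The system is a singly charged cation, computed without a counterion.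

B: How far has N4 reached C2 at the top?

A: At the top C2-N4 is 2.19 Å, at the finish 1.51 Å.

B: And does the metal let go of C2 in step with that?

A: Au6-C2 is 2.31 Å at the outset, 2.69 Å at the top and 3.04 Å at the finish. At the top Au6-C7 comes to 2.13 Å; it is 2.31 Å at the outset and 2.06 Å at the finish.

B: What becomes of the alkyne carbons?

A: C7-C2 is 1.22 Å at the outset, 1.26 Å at the top and 1.34 Å at the finish. The angle Au6-C7-C2 runs from 75° through 102° at the top to 125°.

B: Does the phosphorus stay in line with C7?

A: At the top the angle P1-Au6-C7 is 160°, at the finish 155°.

B: What about H4 and the carboxamide nitrogen N5?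

A: H4···N5 moves from 2.3 Å at the outset to 2.2 Å at the top and to 2.0 Å at the finish. OrbMol v2 imitates ωB97M-V/def2-TZVPD; a small network trained at that level on like steps corrected its electronic energies.

B: Zero-point energy is left out of the electronic energies. How high is the top?

A: The measure is gas-phase electronic energy, from the starting minimum, unless said otherwise. The step crosses a saddle point 26.7 kcal/mol above the start in electronic energy. The path was traced from a single starting conformer.

B: Counted from the start, the final form is 7.0 kcal/mol higher in electronic energy. How does it stand in free energy?

A: The thermal terms stem from the uncorrected potential. The step faces a free energy barrier of 28.9 kcal/mol at 298 K and one atmosphere (Grimme's treatment of low modes). The free energy of the step at 298 K comes to 12.0 kcal/mol.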